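Student: In `[H]/N=[CH:1]\[CH:7](N)[N:4](C)[C:2](=O)O>>C/[N:4]=[CH:7]/N.[H]/N=[CH:1]\[C:2](=O)O`, where along the path does the carboxyl group move, and how high is the climb?

Start with what sits on the reacting atoms in `[H]/N=[CH:1]\[CH:7](N)[N:4](C)[C:2](=O)O`. C1 is the carbon of an imine and carries one hydrogen. It is joined to C7, which bears an amino group and the nitrogen N4. N4 in turn carries a methyl group and the carboxyl carbon C2. So C1, C7, N4 and C2 stand in a chain, and the products tell what has to happen to it. C2-C1 forms, which closes the chain to a ring of four atoms at the transition state. C7-C1 breaks and N4-C2 breaks, and the molecule falls into `C/[N:4]=[CH:7]/N` and `[H]/N=C\C(=O)O`. In the drawn products C7-N4 rises to a double bond.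

What would one expect from the structures alone? The forecaster reasoned that a shift through four centres should be unfavourable and that the path would therefore be uneven and polar. It reasoned that C7 has two nitrogen neighbours that could support a positive centre once C7-C1 stretches, while the electrons of that bond would go to the imine fragment. C7-C1 was therefore expected to change before C2-C1. The forecaster pictured the attack of C1 on C2 as a second stage that would come once the saddle is passed, so that the path would run in two stages through one saddle. It expected the saddle to lie midway along the path. The forecaster thought that separated charges without a medium should be costly and that a carbon-carbon bond would have to stretch before its replacement can form, so it expected a high barrier.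

Now the calculation, and two conventions to begin with. For the energies, barriers are counted from the minimum at the reactant end of the path; unless something else is named they are given in electronic energy, in the gas phase, at B3LYP-D3(BJ)/def2-SVP. For the bonds, by bond order is meant the Wiberg bond order in the IAO basis.

Follow the path from the reactant end and look at the top, where all three bonds that form or break can be compared: at 39% of the stretch of the path in which the bonds change the electronic energy at B3LYP-D3(BJ)/def2-SVP in the gas phase is 77.7 kcal/mol above the minimum at the reactant end of the path, with C2-C1 at 2.07 Å (bond order 0.40), C7-C1 at 2.41 Å (0.17), N4-C2 at 1.49 Å (0.84). The climb to that point is a 77.7 kcal/mol barrier in electronic energy above the minimum at the reactant end of the path at B3LYP-D3(BJ)/def2-SVP in the gas phase. Single-point energies on the same geometries give an 81.7 kcal/mol barrier in electronic energy above the minimum at the reactant end of the path at ωB97M-V/def2-TZVP//B3LYP-D3(BJ)/def2-SVP in the gas phase. On the height of the climb, the blind forecast of 43.0 kcal/mol for the barrier in electronic energy above the minimum at the reactant end of the path at B3LYP-D3(BJ)/def2-SVP in the gas phase lies 34.7 kcal/mol under the calculated value.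

Where does that top lie? The blind forecast that the transition state would be central holds: judged by how far the bond changes have come, the transition state is central.

Next comes the question of sequence among the bonds. For the two bonds that break, along the path N4-C2 lags behind C7-C1. As for the carbon-carbon pair, the blind forecast that C7-C1 would change before C2-C1 along the path has the numbers leaning in its favour: they put C7-C1 ahead, though not by enough on every measure for a firm call. Regarding the overall course, the forecast that the path would run in two stages does not hold: along the path the bonds change in one stage.

What remains is to look at the product end, and there the bond to watch is the one between the nitrogen and the carboxyl carbon: at 100% of the stretch of the path in which the bonds change the electronic energy at B3LYP-D3(BJ)/def2-SVP in the gas phase is 18.9 kcal/mol above the minimum at the reactant end of the path, with C2-C1 at 1.51 Å (bond order 0.94), C7-C1 at 3.14 Å (0.00), N4-C2 at 2.17 Å (0.18).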